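I start with what is drawn. The diene is `C=CC(=C)Br`, with labels `Br[C:8]([CH:6]=[CH2:1])=[CH2:3]`. Bromine sits on C8, an inner carbon of the four-carbon chain. C1 and C3 are the two methylene ends. C6 carries only hydrogen. The partner is `O=C1C=CC(=O)C(F)=C1`, with labels `O=C1C=C(F)C(=O)[CH:2]=[CH:7]1`. It is a six-membered ring with two carbonyl groups and two ring double bonds. One double bond carries fluorine. The other one, C7-C2, carries two hydrogens, and each of its carbons stands next to a carbonyl carbon. That is the double bond that reacts.

Now the bonds. C1-C7 forms. C3-C2 forms. C6-C8 rises to a double bond. C1-C6 drops to a single bond. C8-C3 drops to a single bond. C7-C2 drops to a single bond. The reacting atoms make a ring of six at the transition state, and its shape is exo. The product is `O=C1C(F)=CC(=O)[C@@H]2CC=C(Br)C[C@H]12`.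

How high is the barrier? Which kind of energy do I mean, and from where do I count? I fix a convention before any number: what follows is electronic energy at ωB97M-V/def2-TZVP on geometries from B3LYP-D3(BJ)/def2-SVP in the gas phase wherever nothing else is named, with each barrier counted from the separated molecules.

Under that convention the saddle point stands for a 16.0 kcal/mol barrier in electronic energy above the separated molecules at ωB97M-V/def2-TZVP//B3LYP-D3(BJ)/def2-SVP in the gas phase.

I walk through the kinds of energy one at a time. With the vibrational ground level added, I get a 17.5 kcal/mol barrier in electronic energy with zero-point energy above the separated molecules at ωB97M-V/def2-TZVP//B3LYP-D3(BJ)/def2-SVP in the gas phase. Next comes a 17.0 kcal/mol barrier in enthalpy above the separated molecules at ωB97M-V/def2-TZVP//B3LYP-D3(BJ)/def2-SVP in the gas phase.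

Then free energy. The free energy of activation is the difference in free energy between the transition state and the chosen starting point, and it is the quantity that enters the rate constant. The calculation gives a 30.8 kcal/mol barrier in free energy (harmonic, 1 atm) above the separated molecules at ωB97M-V/def2-TZVP//B3LYP-D3(BJ)/def2-SVP in the gas phase. On the geometry level itself, going from electronic energy to free energy (harmonic, 1 atm) at B3LYP-D3(BJ)/def2-SVP in the gas phase raises the barrier, counted from the separated molecules, by 14.8 kcal/mol.

What happens when the low modes are treated differently? That choice yields a 31.7 kcal/mol barrier in free energy (low modes after Grimme, 1 atm) above the separated molecules at ωB97M-V/def2-TZVP//B3LYP-D3(BJ)/def2-SVP in the gas phase. And the standard state? With the harmonic treatment I find a 28.9 kcal/mol barrier in free energy (harmonic, 1 M) above the separated molecules at ωB97M-V/def2-TZVP//B3LYP-D3(BJ)/def2-SVP in the gas phase. With both changes made, the computed value is a 29.8 kcal/mol barrier in free energy (low modes after Grimme, 1 M) above the separated molecules at ωB97M-V/def2-TZVP//B3LYP-D3(BJ)/def2-SVP in the gas phase.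

Now the starting point. From where else can I count? The same saddle point also means a 19.8 kcal/mol barrier in electronic energy above the complex of the two partners at ωB97M-V/def2-TZVP//B3LYP-D3(BJ)/def2-SVP in the gas phase. In free energy from this zero it is a 24.0 kcal/mol barrier in free energy (harmonic, 1 atm) above the complex of the two partners at ωB97M-V/def2-TZVP//B3LYP-D3(BJ)/def2-SVP in the gas phase. How far apart do the two zeros lie on the geometry level? There, counted from the complex of the two partners the barrier in electronic energy at B3LYP-D3(BJ)/def2-SVP in the gas phase is 6.1 kcal/mol higher than counted from the separated molecules. One caution: in a basis of this size each partner borrows the other's basis functions once the two are close, which lowers the complex and the transition state by a few kcal/mol against the separated molecules (basis-set superposition).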